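Bonds to make and break, with the reaction as drawn: `C1c2cc(OCCOc3ccc(OC(F)(F)F)cc3Cl)ccc2O[C:2]1C(C)C.[CH:3](C#N)=[CH2:6]>>N#C[CH:3][CH2:6][C@@:2]1(C(C)C)Cc2cc(OCCOc3ccc(OC(F)(F)F)cc3Cl)ccc2O1`. C2-C6 forms, and nothing is drawn as breaking. C6-C3 becomes single. The drawing shows an attack of a carbon radical on an alkene that bears an acceptor group.

Who sits where: in the substrate C2 is the radical carbon, and it carries an isopropyl group, the ring oxygen and a ring methylene. That ring is five-membered and fused to a benzene ring. The ether chain on the benzene ring leads out to a second benzene ring with a chlorine and a trifluoromethoxy group. In the acrylonitrile, C6 is the methylene end and C3 bears the cyano group. In the product, C2 holds four single bonds and C3 is the radical carbon, bonded to the cyano group.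

Open questions: how far apart are C2 and C6 in the transition state? How far has C6-C3 stretched there? How large is the barrier, and where does the step finish?

The new bond shows up as C2-C6 measuring 2.30 Å at the saddle, next to C2-C6 measuring 1.55 Å at the product end. For the other bond, I note C6-C3 measuring 1.33 Å at the start of the path, C6-C3 measuring 1.36 Å at the transition state and C6-C3 measuring 1.49 Å at the path's product end.

Now the energies, and for all of them I take the setting: gas-phase free energy (low modes after Grimme, at 298 K and 1 atm), with barriers measured from the two partners' complex. The coordinates and energies come from OrbMol v2, which is a neural network potential. So how high is the climb? The step costs a barrier of 3.7 kcal/mol. And the finish? The calculation puts the step at a reaction energy of -20.3 kcal/mol, from one end of the path to the other. The start is one located arrangement of the partners, in one conformer, which need not be the lowest. The potential mimics ωB97M-V/def2-TZVPD.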